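Notes to self, starting at the reactant end of the path, with every bond still as drawn on the left: `CC[C:8](C(=[OH+])/[CH:5]=[CH:4]/C)=[CH2:2]>>CC[C+:8]1C(O)=[CH:5][C@H:4](C)[CH2:2]1`. The step drawn here, read from left to right, is a Nazarov cyclisation.

What is on the left? The reactant is one cation, a ketone carrying a proton on its oxygen, and the formal positive charge stands on that oxygen as drawn. The carbonyl carbon has no label, but it joins two arms. One arm starts at C8, which is double-bonded to the methylene end C2. C8 also bears an ethyl group. The other arm starts at C5, which is double-bonded to C4. C5 carries one hydrogen, and C4 carries one hydrogen and a methyl group. Read along the chain, C2, C8, the carbonyl carbon, C5 and C4 make an open run of five carbons, with a carbon-carbon double bond in each arm and the protonated carbonyl group in the middle. C2 and C4 are the two ends of that run.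

Now the right side. The product carries a five-membered ring, all of it carbon. Going round it, the members are C8, the carbon bearing the hydroxyl group, C5, C4 and C2.

Which bonds change? C2-C4 forms between the two ends of the run, so a ring closes. C2-C8 drops to a single bond. C5-C4 drops to a single bond. The double bond drawn in the product lies between the hydroxyl-bearing carbon and C5, and that link is single on the left. The oxygen is now a neutral hydroxyl group, and the formal positive charge stands on C8.

What do the reacting atoms bear on the right? C2 is still a methylene carbon, now a ring member between C8 and C4. C4 keeps its methyl group and its hydrogen and takes C2 as a new neighbour. With four different neighbours, it is drawn as a stereocentre. C5 keeps its hydrogen and stands next to the hydroxyl-bearing carbon. C8 keeps its ethyl group. So the new bond joins an unsubstituted methylene end to a methyl-bearing end, and the ethyl group stands on the atom next to C2.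

At B3LYP-D3(BJ)/def2-SVP in the gas phase: electronic energies, counted from the minimum at the reactant end of the path; a bond's progress is the share made of its change in Wiberg bond order between the path's two ends. The step has a barrier of 15.7 kcal/mol and a reaction energy of -6.6 kcal/mol. At the saddle point C2-C4 measures 2.13 Å (bond order 0.42). The 134 steps of its class, computed alike, have a median of 40% for how far the forming bond has come at the saddle point, and eight of ten lie between 33% and 50%; here it is 41%: this step lies inside that span. Up to a reaction energy of -5.8 kcal/mol, their median, these steps make up the half with the lower reaction energies, with saddle points at a median of 36%; the other half at 46%: in this class the bonds have come less far at the saddle points of the steps with the lower reaction energies; this step is of the half with the lower reaction energies. Its class beside two others computed alike, in the order of their median reaction energies; each gives that median and the median of how far the bonds have come at the saddle points: a 1,3-dipolar cycloaddition of a nitrile imine to a carbonyl group, 54 steps: -42.9 kcal/mol, 26%; a [3,3]-sigmatropic rearrangement of an allylic imidate to an amide (the Overman type), 97 steps: -19.2 kcal/mol, 45%; this step's class, 134 steps: -5.8 kcal/mol, 40%. Eight of ten or more of the steps of this step's class keep within 10 points of its median; allow for as much on a next step of the class; less far the lower that next step's reaction energy.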